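`c1(CN[C@@H:9](c2ccc(cc2)-c2cccc(c2)C#N)[CH:2]2[CH2:4][CH2:3][N:6]([C:8](=[O:5])OCc3ccccc3)[CH2:7][CH2:1]2)[nH]c2cc(c(Cl)cc2n1)F`

Every bond in this molecule stays in place across the step, and the stereocentre at C9 keeps its hand on both sides: `c1(CN[C@@H:9](c2ccc(cc2)-c2cccc(c2)C#N)[CH:2]2[CH2:4][CH2:3][N:6]([C:8](=[O:5])OCc3ccccc3)[CH2:7][CH2:1]2)[nH]c2cc(c(Cl)cc2n1)F`.

The origin of both energies and geometries is the neural network potential OrbMol v2.

Now look at the drawing and find the part that moves, the ring C1-C7-N6-C3-C4-C2.

The step is a piperidine ring leaving its chair.

You will see substituents at opposite ends of that ring. At C2 sits C9, which carries a benzene ring bearing a second, nitrile-substituted benzene ring, and also an amine nitrogen that leads through a methylene to a chloro-fluoro benzimidazole. At N6 sits C8, the carbamate carbon, bonded to O5 and to a benzyloxy group.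

The drawing leaves the shapes open, and you can take them in turn. Where does that heavy arm on C2 start out? In the chair, C9 on C2 is equatorial. Which shapes bound the step? The two minima are a chair and a twist-boat. How far has the ring puckered at each point? The ring's puckering amplitude reads 0.62 Å at the saddle, against 0.59 Å in the chair and 0.78 Å in the twist-boat. Does N6 stay pyramidal as the ring moves? The sum of the three bond angles at N6 is about 350° in the chair, 360° at the saddle point and about 360° in the twist-boat. And how does the carbamate lie on N6 at the top of the path? The tilt about N6-C8, counted from flat, measures about 0° in the transition structure.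

The potential approximates ωB97M-V/def2-TZVPD. What, then, does the motion cost you?

Counting starts at the first minimum, in gas-phase electronic energy, unless said otherwise.

The ring climbs over a 7.9 kcal/mol barrier in electronic energy.

One starting conformer underlies the barrier.

The step ends 5.0 kcal/mol above its start in electronic energy. From the twist-boat, the ring faces a return barrier of 2.9 kcal/mol in electronic energy. Now change the energy scale, and the climb becomes a barrier of 7.6 kcal/mol in free energy at 298 K, low modes after Grimme. In free energy at 298 K the end lies at 4.6 kcal/mol against the start.

This is the first leg of a ring inversion; the way on to the other chair was not computed.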